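In `FC(F)[C@H:1]([O:9][CH:2]=[CH2:4])[CH:3]=[CH2:7]>>FC(F)/[CH:1]=[CH:3]/[CH2:7][CH2:4][CH:2]=[O:9]` you have one bond to make, C4-C7, and one bond to break, O9-C1. What links these two bonds? Walk along the reactant `FC(F)[C@H:1]([O:9][CH:2]=[CH2:4])[CH:3]=[CH2:7]` and you pass C4, C2, O9, C1, C3 and C7: six atoms in a row, with a double bond at each end of the row. C4 and C7 are the two terminal methylene carbons, so C4-C7 joins the two ends of that row. O9-C1 is the central bond of the row. The reactant is an allyl vinyl ether, and the step is a Claisen rearrangement.

What becomes of the other four bonds? C2-O9 rises to a double bond, and that gives the aldehyde of the product. C1-C3 rises to a double bond. C4-C2 drops to a single bond, and C3-C7 drops to a single bond. Count the double bonds: two on each side of the arrow.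

And the substituents? The difluoromethyl group stands on C1 on both sides of the arrow. In the reactant C1 also holds a hydrogen and is a stereocentre; in the product C1 is an alkene carbon, so that stereocentre is gone, and C1-C3 is drawn as a trans double bond. The product is an open chain: the aldehyde carbon C2, then the methylene carbons C4 and C7, then the alkene carbons C3 and C1, then the difluoromethyl group.

What shape do the six atoms take on the way? At the saddle point the reacting atoms form a ring of six atoms, a chair. How high is the barrier to that chair?

Each number in a solvent rests on single points at the gas-phase geometries, in electronic energy at B3LYP-D3(BJ)/def2-SVP, and is set against the gas phase; the barrier is counted from the minimum at the reactant end of the path; up to 0.5 kcal/mol counts as about the same. The calculation finds a barrier of 25.1 kcal/mol in the gas phase. In the conductor-like model acetonitrile lowers the barrier by 0.3 kcal/mol and toluene lowers it by 0.1 kcal/mol: both count as about the same as in the gas phase. In SMD acetonitrile lowers the barrier by 0.5 kcal/mol and toluene lowers it by 0.8 kcal/mol: the first counts as about the same as in the gas phase. The two continuum models part most for toluene: SMD gives a barrier 0.7 kcal/mol lower than the conductor-like model. By charge is meant the IAO charge. The labelled atoms are the six of the row, the vinyl carbons C2 and C4, the ether oxygen O9, the carbon C1 and the vinyl carbons C3 and C7; at them C4-C7 forms, O9-C1 breaks, C2-O9 and C1-C3 rise to double bonds, and C4-C2 and C3-C7 drop to single bonds. At the transition state the labelled atoms bear about as much charge, signs aside, as at the reactant end of the path. Take 100 steps computed alike whose labelled atoms bear about as much charge, signs aside, at the transition state: acetonitrile in the conductor-like model lowers the barrier in 55 of them, leaves it about the same in 33 and raises it in 12; this step is among the 33 with about the same barrier; in SMD acetonitrile leaves this step's barrier about the same.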